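I start from the drawing: `c1csc([C:6]#[N+:4][O-:3])c1.C[C:8](C)=[CH:2]C(F)(F)F>>C[C:8]1(C)[O:3][N:4]=[C:6](c2cccs2)[C@H:2]1C(F)(F)F`. On the left a thiophene ring sits on C6, and C6 carries the chain to N4 and O3, with the formal plus on N4 and the formal minus on O3. In the alkene, C8 bears two methyl groups. C2 bears one hydrogen and a trifluoromethyl group. Two bonds form: C6-C2 and O3-C8. C2-C8 drops to a single bond. C6-N4 is drawn triple on the left and double on the right. The product has a five-membered ring of C8, O3, N4, C6 and C2, with the thiophene ring on C6 and the trifluoromethyl group on C2.

The step drawn here, read from left to right, is a 1,3-dipolar cycloaddition of a nitrile oxide to an alkene.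

Now the geometry. The saddle point and the minima on both sides were optimised at B3LYP-D3(BJ)/def2-SVP. At that saddle point the reacting atoms form a ring of five atoms. Every other level is a single point on these structures. I write down what is open. How high is the barrier at the geometry's own level? What does PBE0-D3(BJ)/def2-SVP give? What does PBE0-D3(BJ)/def2-TZVP give? And how far does each of those two stand from the geometry's own level?

Here the level is B3LYP-D3(BJ)/def2-SVP in the gas phase, energies are told in electronic energy and a barrier is measured from the separated molecules, save where something else is named. I begin at the geometry's own level, where the calculation gives the step a 6.4 kcal/mol barrier above the separated molecules, in electronic energy at B3LYP-D3(BJ)/def2-SVP in the gas phase. I change the functional and keep the basis set, and the step carries a 7.2 kcal/mol barrier above the separated molecules, in electronic energy at PBE0-D3(BJ)/def2-SVP//B3LYP-D3(BJ)/def2-SVP in the gas phase. I keep that functional and change the basis set, and the computed step has an 11.3 kcal/mol barrier above the separated molecules, in electronic energy at PBE0-D3(BJ)/def2-TZVP//B3LYP-D3(BJ)/def2-SVP in the gas phase.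

Now I look at the two ends of the step. I start again at the geometry's own level and write down a reaction energy that comes to -44.8 kcal/mol between the separate, relaxed molecules of the two sides, in electronic energy at B3LYP-D3(BJ)/def2-SVP in the gas phase. Next in line stands a reaction energy that comes to -51.0 kcal/mol between the separate, relaxed molecules of the two sides, in electronic energy at PBE0-D3(BJ)/def2-SVP//B3LYP-D3(BJ)/def2-SVP in the gas phase. The third entry is a reaction energy that comes to -46.2 kcal/mol between the separate, relaxed molecules of the two sides, in electronic energy at PBE0-D3(BJ)/def2-TZVP//B3LYP-D3(BJ)/def2-SVP in the gas phase.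

Now I set each barrier against the geometry's own level, in the same order.

With B3LYP-D3(BJ)/def2-SVP as the reference, PBE0-D3(BJ)/def2-SVP//B3LYP-D3(BJ)/def2-SVP moves the barrier, counted from the separated molecules, by no more than 0.8 kcal/mol, in electronic energy in the gas phase: the two values count as about the same.

With B3LYP-D3(BJ)/def2-SVP as the reference, PBE0-D3(BJ)/def2-TZVP//B3LYP-D3(BJ)/def2-SVP gives a barrier, counted from the separated molecules, that is 4.9 kcal/mol higher, in electronic energy in the gas phase.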